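Take the structures and look at which groups sit on or next to the reacting atoms: `COC(=O)C[N-:9]/[N+:3](C)=[N:5]/C.C[CH:7]=[CH2:1]>>COC(=O)C[N:9]1[N:3](C)[N:5](C)[C@H:7](C)[CH2:1]1`. As drawn, from left to right, this step is a 1,3-dipolar cycloaddition of an azimine to an alkene. What do you find on the left? The azimine is an open chain of three nitrogens. N9 at one end carries the formal negative charge and a methylene group that leads on to the methyl ester group. N3 in the middle carries the formal positive charge and a methyl group. N5 at the other end, joined to N3 by a double bond, carries a methyl group of its own. Its partner is propene, where C7 bears a methyl group and one hydrogen, and C1 is the methylene end of the double bond. And on the right? You see one molecule, a five-membered ring of three nitrogens and two carbons, with no formal charges. Which bonds are new? You draw two of them: N5-C7 and N9-C1. Which are gone? The two double bonds: N5-N3 drops to a single bond, and C7-C1 drops to a single bond. C7 is now a stereocentre, drawn with one definite configuration. Electronic energies in the gas phase are used throughout; the geometries come from B3LYP-D3(BJ)/def2-SVP and stay the same at both levels; by reaction energy is meant the difference between the separate, relaxed molecules of the two sides. This step's reaction energy reads -32.6 kcal/mol at B3LYP-D3(BJ)/def2-SVP and -24.1 kcal/mol at B3LYP-D3(BJ)/def2-TZVP: a shift of +8.5 kcal/mol. For this class (232 counted steps), the same change of level shifts the reaction energy by +10.0 kcal/mol in the median, by +8.5 kcal/mol to +11.5 kcal/mol in eight of ten; this step is among those counted and lies at the lower end of that span. For a further step of this class, the reaction energy at B3LYP-D3(BJ)/def2-TZVP is estimated as the one at B3LYP-D3(BJ)/def2-SVP plus 10.0 kcal/mol, allowing 1.5 kcal/mol, that span's farthest reach from its median; the margin is on the shift between the two levels alone, not on how accurate either level is. For this step the rule yields -32.6 kcal/mol plus 10.0 kcal/mol, that is -22.6 kcal/mol; at B3LYP-D3(BJ)/def2-TZVP the calculation gives -24.1 kcal/mol, 1.5 kcal/mol away, inside the margin.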